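The problem as set: take `C[c:8]1[nH][c:9](C)[c:6](O)[n:7]1>>C[C:8]12N[C:9]1(C)[C:6](O)=[N:7]2`, one step in which a five-membered ring with two nitrogens closes across itself into a bicycle. I am asked for the barrier and for the reaction energy between the two end minima. The convention: unless something else is named, an energy here is an electronic energy at B3LYP-D3(BJ)/def2-SVP in the gas phase, and a barrier is counted from the minimum at the reactant end of the path.

I start with the bonds. C8 and C9 are the two ring carbons on either side of the nitrogen that bears hydrogen, and each carries a methyl group. C8-C9 forms. That puts this nitrogen at the apex of a three-membered ring, while C8, C9, C6 and N7 make a four-membered ring. In the drawing the double bond ends up between C6 and N7, next to the hydroxyl group. Good, the bookkeeping is done.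

Now, how costly is it? The forecaster reasoned that the product gives up the conjugation of the ring and takes on two fused small rings, so it should lie well above the reactant. The way back should then cost little, and the barrier should be the reaction energy plus a small increment. C8 and C9 were expected to be drawn well inside their starting separation, though still beyond a single bond.

I take the distance question next. At this level the saddle point shows a C8-C9 distance of 1.87 Å at the transition state, and the closed ring has a C8-C9 distance of 1.48 Å at the product end of the path. On the distance, the blind forecast of 1.90 Å for C8-C9 at the transition state came out 0.03 Å too long, which counts as a hit.

Then the climb itself. This level gives a barrier of 94.6 kcal/mol. On the energy, the forecast of 78.0 kcal/mol for the barrier came out 16.6 kcal/mol too low.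

In short: a barrier of 94.6 kcal/mol at B3LYP-D3(BJ)/def2-SVP; a reaction energy of 71.2 kcal/mol between the minima at the two ends of the path. At this level the way back costs more than the forecaster expected. For steps of this kind the more reliable ωB97M-V/def2-TZVP puts the reaction energy about 7 kcal/mol lower than B3LYP-D3(BJ)/def2-SVP does, which would make it about +64 kcal/mol for this step. ωB97M-V/def2-TZVP also gives this step a barrier of 88.8 kcal/mol.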